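`Fc1ccc([C:6](=[O:4])/[CH:8]=[C:5](/C(F)(F)F)[O:3][SiH3:9])cc1`

Look at the two bonds that have to be made and broken, O4-Si9 and O3-Si9, in this reaction: `Fc1ccc([C:6](=[O:4])/[CH:8]=[C:5](/C(F)(F)F)[O:3][SiH3:9])cc1>>Fc1ccc(/[C:6]([O:4][SiH3:9])=[CH:8]/[C:5](C(F)(F)F)=[O:3])cc1`. What travels here? The silyl group, silicon Si9 with its three hydrogens. O4-Si9 forms, and O3-Si9 breaks. Count the bonds to Si9: four on the left, four on the right, one of them to oxygen each time. Nothing arrives and nothing leaves, for both sides hold the same atoms, and neither structure carries a formal charge.

So what else has to change? Walk along the chain O3, C5, C8, C6, O4, five atoms that stay joined on both sides. On the left, O3 is singly bonded to C5, C8 is double-bonded to C5, and C6 carries O4 as a carbonyl oxygen. On the right, each of these bonds has changed its order. C5-O3 rises to a double bond, and C8-C5 drops to a single bond. C6-C8 rises to a double bond, and O4-C6 drops to a single bond. Each side thus has one carbon-oxygen double bond and one carbon-carbon double bond in the chain.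

What stands on the carbons? C5 bears the trifluoromethyl group, C6 bears the fluorophenyl ring, with its fluorine opposite the point of attachment, and C8 keeps its one hydrogen. The two ends of the chain therefore differ: the silyl group starts on the oxygen at the trifluoromethyl end and finishes on the oxygen at the fluorophenyl end. As drawn, O3 and C6 stand on the same side of C8-C5 in the reactant, and O4 and C5 stand on the same side of C6-C8 in the product.

How high is the barrier to this transfer?

No structure was relaxed in a solvent: each number there rests on single points at the gas-phase geometries and is set against the gas phase; energies are electronic, at B3LYP-D3(BJ)/def2-SVP, the barrier counted from the minimum at the reactant end of the path; 0.5 kcal/mol or less counts as about the same. For the transfer of Si9 from O3 to O4, the calculation finds a barrier of 5.8 kcal/mol in the gas phase. The conductor-like model lowers the barrier by 1.2 kcal/mol in acetonitrile and lowers it by 0.6 kcal/mol in toluene. SMD lowers the barrier by 1.5 kcal/mol in acetonitrile and lowers it by 0.6 kcal/mol in toluene. For each solvent the two continuum models, the conductor-like one and SMD, give barriers within 0.5 kcal/mol of each other. Charges are IAO charges. The labelled atoms are, as drawn, the silicon Si9, the oxygens O3 and O4, and the chain carbons C5, C8 and C6; at them O4-Si9 forms, O3-Si9 breaks, C6-C8 rises to a double bond, C5-O3 rises to a double bond, O4-C6 drops to a single bond and C8-C5 drops to a single bond. Signs aside, the labelled atoms bear about as much charge at the transition state as at the reactant end of the path. Of every 100 steps computed alike whose labelled atoms bear about as much charge, signs aside, at the transition state, acetonitrile in the conductor-like model lowers the barrier in 46, leaves it about the same in 36 and raises it in 18: this step is one of the 46 with the lower barrier; in SMD acetonitrile lowers this step's barrier.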